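`CC(C)/[CH:5]=[S+:2]/[O-:1].C[C:4](c1ccoc1)=[CH2:3]>>CC(C)[C@@H:5]1[S:2][O:1][C@@:4](C)(c2ccoc2)[CH2:3]1`

`CC(C)/[CH:5]=[S+:2]/[O-:1].C[C:4](C1CC1)=[CH2:3]>>CC(C)[C@H:5]1[S:2][O:1][C@:4](C)(C2CC2)[CH2:3]1`

The two reactions shown share their class: either one, taken from left to right as drawn, is a 1,3-dipolar cycloaddition of a sulfine (a thiocarbonyl oxide) to an alkene.

Same in both: the left-hand side holds the sulfine, whose C5 carries an isopropyl group and one hydrogen and is double-bonded to S2, with the formal plus on S2 and the formal minus on O1. Its partner is an alkene: a methylene end, C3, double-bonded to C4, and C4 also bears a methyl group. The right-hand side of each is one molecule, a saturated five-membered ring running O1, S2, C5, C3, C4 and back to O1, with no formal charges. Two bonds form: C5-C3 and O1-C4. C5-S2 drops to a single bond, and C3-C4 drops to a single bond. No bond breaks outright as drawn; what is gone is the double bond between each of those two pairs of atoms. The changed group is the other substituent on C4: a 3-furyl group in the 3-furyl member, a cyclopropyl group in the cyclopropyl member. In both members it sits directly on an atom whose bonds change. On the left-hand side that atom is the alkene carbon C4; on the right-hand side it is the ring carbon C4, bonded to O1 and C3.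

For both members the reaction energy is taken between the separate, relaxed molecules of the two sides, right-hand side less left-hand side; what is compared throughout is the electronic reaction energy at B3LYP-D3(BJ)/def2-SVP; reactants and products keep their gas-phase structures, and the solvent model is applied to these in a single-point calculation; lower means more negative or less positive, and a lower member is named only where the two differ by more than 1.0 kcal/mol. For the reaction energy in the gas phase the calculation returns -43.8 kcal/mol for the 3-furyl member and -47.2 kcal/mol for the cyclopropyl member: a difference of 3.4 kcal/mol, and the cyclopropyl member lies lower. The 3-furyl member has a reaction energy of -42.0 kcal/mol in a conductor-like polarizable continuum model of toluene, the cyclopropyl member one of -45.4 kcal/mol; the two differ by 3.4 kcal/mol, with the cyclopropyl member the lower. Run the cyclopropyl member's reaction forwards and the 3-furyl member's backwards, on paper: the energy of that exchange is the cyclopropyl member's reaction energy less the 3-furyl member's. The step from the gas phase to the conductor-like model of toluene changes the reaction energy of the 3-furyl member by +1.8 kcal/mol and that of the cyclopropyl member by +1.8 kcal/mol; the difference is -3.4 kcal/mol both times: unchanged to the tenth. For this class the count runs over 480 pairs, which draw on 376 reactions: the median sizes are 1.8 kcal/mol for the shift of a reaction energy and 0.3 kcal/mol for the change of a difference; in eight pairs out of ten the change stays at 0.5 kcal/mol or less; ranking is possible in the gas phase for 374 pairs: in the conductor-like model of toluene the ranking comes out the same in 364, opposite in none, too close to call in 10; this pair is part of that count. For one more pair from the class, estimate the difference in the conductor-like model of toluene by the one in the gas phase; eight times out of ten the two lie within 0.5 kcal/mol; in 364 of the 374 ranked pairs the lower member stays the same; single reaction energies are shifted at least twice as much, 1.8 kcal/mol against 0.3 kcal/mol in the median; what is measured is the change of medium, not the error of the continuum model. The rule holds exactly here: the difference is the same to the tenth at both settings; the ranking is the same both times: the cyclopropyl member lies lower in the gas phase and in the conductor-like model of toluene.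

How often such an estimate holds was counted on some computed cases of the class; for further cases it may hold less often.

Oxidised sulfur needs a larger basis than def2-SVP. For steps of this kind the more reliable ωB97M-V/def2-TZVP puts the gas-phase reaction energy about 8 kcal/mol higher than B3LYP-D3(BJ)/def2-SVP does.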